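Step as drawn, `[H]/N=[C:4](/C)[CH:8]=C.C[NH:2]C>>[H]/N=[C:4](/C)[N:2](C)C.C=[CH2:8]`: on C4 sit a methyl group, an imine nitrogen that carries one hydrogen, and C8, the inner carbon of a vinyl group; N2 carries two methyl groups and H2. Sorted by what happens to the bonds, this step stands with steps that start from two molecules, from a public data set, recomputed alike, in which likewise a carbon-hydrogen bond forms, a carbon-nitrogen bond forms, a carbon-carbon bond breaks and a hydrogen-nitrogen bond breaks. The class takes in which changing bonds share an atom and leaves out all else in a structure; in size the members go up to 10 non-hydrogen atoms. One molecule, `[H]/N=[C:4](/C)[CH:8]=C`, is an imine with a vinyl group on its carbon, C4, and C4-C8 is the single bond to that vinyl group. The other, `C[NH:2]C`, is dimethylamine, a secondary amine whose only hydrogen on nitrogen is H2. C8 bears one hydrogen of its own and a double bond to a methylene end. At nitrogen, N2-H2 breaks and N2-C4 forms, so N2 trades its hydrogen for the imine carbon. At the vinyl carbon, C4-C8 breaks and H2-C8 forms, so C8 trades the imine carbon for that hydrogen. At the saddle point the reacting atoms N2, C4, C8 and H2 form a ring of four atoms. New in the products: `[H]/N=[C:4](/C)[N:2](C)C` is an amidine whose C4 bears the dimethylamino nitrogen N2 in place of the vinyl group, and `C=[CH2:8]` is ethylene, with the former H2 now on C8. Electronic energies in the gas phase, barriers from the separated molecules; both levels on geometries from B3LYP-D3(BJ)/def2-SVP. At B3LYP/def2-SVP this step's barrier is 76.8 kcal/mol, at B3LYP-D3(BJ)/def2-SVP 68.8 kcal/mol: a move by -8.0 kcal/mol. For that change the class's median is -6.2 kcal/mol over 90 steps computed alike; eight of ten lie between -7.7 kcal/mol and -4.5 kcal/mol; this step lies under the lower end of that span. To estimate the barrier at B3LYP-D3(BJ)/def2-SVP of a next step computed alike, take its barrier at B3LYP/def2-SVP, add the median of the class and keep 1.7 kcal/mol as allowance; eight of ten or more of the counted steps lay inside. Left as it stands, this step's 76.8 kcal/mol at B3LYP/def2-SVP lies 8.0 kcal/mol from its barrier at B3LYP-D3(BJ)/def2-SVP; the sum with the median, 70.6 kcal/mol, is 1.8 kcal/mol off, outside the allowance. This step is one of the 90 steps counted.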